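How high is the barrier for this step? Turn to the drawing and read it from the metal outward.

`Cc1cc2c(cc1C)-c1nc3c(cc1CCC2)[C:2](=[O:6])CCC3.[RuH:1]<-1<-2<-3<-4<-5<-6(<-[cH]7[c]1([cH]2[c]3([cH]5[c]74C)C)C)[N](CC[NH2:5]6)S(=O)(c1ccc(cc1)C)=O>>Cc1cc2c(cc1C)-c1nc3c(cc1CCC2)[C@@H:2]([OH:6])CCC3.[Ru:1]<-1<-2<-3<-4<-56([NH:5]CC[N]6S(c6ccc(cc6)C)(=O)=O)<-[c]6([cH]1[c]2(C)[cH]3[c]5(C)[cH]46)C`

Arrows in the drawing mark atoms through which ligands lend electrons to the metal, and arrows from neighbouring carbons stand together for one side-on hold. Now find the carbonyl group: C2 is a ketone carbon carrying O6, and it sits in a ring fused to a pyridine ring. The step is a transfer of two hydrogens, one from ruthenium and one from nitrogen, to a carbonyl group. In the drawing C2-H1 and O6-H5 form while Ru1-H1 and N5-H5 break. OrbMol v2 (a neural network potential) yielded both energies and geometries. What sits on the metal? The ligands of Ru1 at the start include mesitylene and a tosylated ethylenediamine. Ru1 also holds H1, and N5, the amine nitrogen of the diamine, carries H5. Keep those labels in view as you read on. The aromatic ring on C2 points away from the ring ligand of Ru1, and the opposite arrangement was not computed. The two molecules make up one complex at the start and at the end.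

The forecaster saw the structures, the type of step, the method and a remark on the start, and no number. The forecaster judged H1 strongly hydridic, with the neutral arene and the amine donating richly to Ru1, and it reasoned that coordination made the N5-H5 proton more acidic. It expected one concerted but asynchronous saddle point in a six-membered array, with H1 well on its way to C2 while H5 stayed mainly on N5. It took the start for a hydrogen-bonded encounter minimum, with N5-H5 bound to O6, and judged that a barrier counted from such a stabilised complex stayed low. It reasoned that the carbonyl, conjugated with the electron-poor pyridine ring, invited hydride attack, while the ring fusion added some hindrance at C2. It then raised its estimate a little, judging that the attractive contact between arene hydrogens and the aromatic ring was lost in this arrangement. It expected a mildly uphill step, with a strong metal-hydride bond and the carbonyl conjugation traded for an unsaturated amido complex, and with some relief from the sulfonamide, the amido nitrogen and a new contact from O6-H5 to N5. For the saddle point it expected a moderately stretched Ru1-H1 and a C2-H1 that was still long.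

Now turn to the calculation. OrbMol v2 was fitted to ωB97M-V/def2-TZVPD, and a small network taught at this level on like steps corrected the electronic energies. Zero-point energy is not part of the electronic energies, while a hydrogen moves in this step. Counting starts at the starting minimum, in gas-phase electronic energy. You are looking at an activation barrier of 22.7 kcal/mol and 17.4 kcal/mol for the reverse step. Just one starting arrangement and conformer of the partners was followed. The end lies 5.3 kcal/mol above the start. Just this step of the cycle was computed.

What do the moving hydrogens do on the way over? At the top of the barrier C2-H1 comes to 1.23 Å, and at the top of the barrier Ru1-H1 is 1.90 Å. At the top of the barrier O6-H5 is 1.37 Å, while N5-H5 is 1.15 Å at the top of the barrier. The angle Ru1-H1-C2 is 145° at the top of the barrier, and at the top of the barrier the angle N5-H5-O6 comes to 164°. At the top of the barrier O6-C2 stands at 1.33 Å, and at the top of the barrier Ru1-N5 comes to 2.11 Å. At the transition state the hydride lies nearer to carbon than to the metal but still bridges both, and the proton is on the move. No bond lengths are given for the start and the end, as too few were checked. The path runs through to the alcohol, and it is less sure that no ion pair, with the hydride alone moved, lies on the way behind a saddle point of its own.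

How did the forecast fare? For the barrier the forecast stood at 8.0 kcal/mol, 14.7 kcal/mol too low. For the end minus the start the forecast stood at 3.0 kcal/mol, 2.3 kcal/mol too low. For C2-H1 in the transition structure the forecast stood at 1.52 Å, 0.29 Å too long. On Ru1-H1 at the transition state the forecaster offered 1.74 Å, which is 0.16 Å too short.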